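The forecaster could see the structures, the bonds that change, the level and the medium. It could see no number of the calculation: no energy, no length, no bond order. The step as drawn is `C[C:7](C)=[S+:4][O-:2].COC(OC)[C:9]#[C:1]C>>COC(OC)[C:9]1=[C:1](C)[C:7](C)(C)[S:4][O:2]1`.

The step drawn here, read from left to right, is a 1,3-dipolar cycloaddition of a sulfine (a thiocarbonyl oxide) to an alkyne.

Partner A is `C[C:7](C)=[S+:4][O-:2]`, which bears O2, S4 and C7, and partner B is `C[C:1]#[C:9]C(OC)OC`, which bears C1 and C9.

What do the structures themselves show? C7 carries two methyl groups and is bonded to S4, and S4 is bonded to O2. C1 carries a methyl group, and C9 carries the dimethoxymethyl group. C7-C1 and O2-C9 are the two bonds that form. They close a five-membered ring of C7, S4, O2, C9 and C1, the C7-S4 double bond drops to a single bond, and the product has a double bond between C1 and C9.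

How should the two new bonds compare at the transition state? The forecaster pictured O2 as a small, electronegative end of the dipole. It thought that the dimethoxymethyl group should make C9 the slightly more electrophilic carbon of the alkyne, which is probably mistaken, as such a group tends to make the far carbon, C1, the more electrophilic one. The forecaster expected the two methyl groups on C7 to hold C7-C1 back. It concluded that the transition state should be asynchronous, with O2-C9 clearly more advanced than C7-C1. The forecaster guessed a length for each of the two bonds, with the bond to oxygen the shorter.

How high should the barrier be, and where should the transition state stand? The forecaster judged an alkyne a poorer partner than an alkene, because its linear triple bond would have to bend. It also thought that the substituents on C7 and on both alkyne carbons should add to the cost. The forecaster argued that a strongly exothermic ring closure should keep the transition state from being late. From these costs the forecaster inferred a figure for the barrier above the complex of the two partners. The forecaster expected a central transition state, with the bonds partly formed and the alkyne only partly bent.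

What path does the calculation trace? Along the path the bonds change in one stage.

How long are the two new contacts at the saddle point? The optimised structure has C7-C1 at 2.30 Å at the transition state. The forecast of 2.35 Å for C7-C1 was 0.05 Å too long, which counts as a hit. On the oxygen side it has O2-C9 at 2.11 Å. The forecast of 2.05 Å for O2-C9 was 0.06 Å too short, which counts as a hit. For scale, the path finishes with C7-C1 at 1.53 Å at the product end of the path and O2-C9 at 1.37 Å.

How far have the bonds come by then? By bond order is meant the Wiberg bond order in the IAO basis, by charge the IAO charge, at B3LYP-D3(BJ)/def2-SVP. The saddle point shows a C7-C1 bond order of 0.31 at the transition state and an O2-C9 bond order of 0.31. The bonds that the partners bring along show a C7-S4 bond order of 1.30, a C1-C9 bond order of 2.41 and an S4-O2 bond order of 1.14. C7-C1 has covered 32% of the way to its product bond order, and O2-C9 has covered 29% of the way to its product bond order. By bond order the two are about level, so the forecast of a clear lead for O2-C9 does not hold. On average the two forming bonds stand at 30% of their change in bond order. The blind forecast that the transition state would be central does not hold: this is an early transition state.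

What does it cost to reach this geometry? The level is ωB97M-V/def2-TZVP//B3LYP-D3(BJ)/def2-SVP in the gas phase and the energies are given in electronic energy, unless something else is named; a barrier is counted from the complex of the two partners. The first cost is 14.9 kcal/mol of electronic energy to distort partner A into its transition-state shape at B3LYP-D3(BJ)/def2-SVP in the gas phase. The second is 13.1 kcal/mol of electronic energy to distort partner B into its transition-state shape at B3LYP-D3(BJ)/def2-SVP in the gas phase. Against these stands an electronic interaction energy of -12.7 kcal/mol between the two distorted partners at the transition state at B3LYP-D3(BJ)/def2-SVP in the gas phase. The 14.9 kcal/mol of electronic energy to distort partner A, the 13.1 kcal/mol of electronic energy to distort partner B and the electronic interaction energy of -12.7 kcal/mol between them add up to the barrier of 15.3 kcal/mol in electronic energy above the separated molecules at B3LYP-D3(BJ)/def2-SVP in the gas phase.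

What remains is the energy of the step and the height of its saddle point. The step closes with a reaction energy of -40.8 kcal/mol in electronic energy between the minima at the two ends of the path at ωB97M-V/def2-TZVP//B3LYP-D3(BJ)/def2-SVP in the gas phase. For the height, the calculation gives a barrier in electronic energy above the complex of the two partners at ωB97M-V/def2-TZVP//B3LYP-D3(BJ)/def2-SVP in the gas phase that comes to 31.1 kcal/mol. The blind forecast of 24.0 kcal/mol for the barrier in electronic energy above the complex of the two partners at ωB97M-V/def2-TZVP//B3LYP-D3(BJ)/def2-SVP in the gas phase was 7.1 kcal/mol too low.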